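Notes on this one, for later use. Read the drawing before anything else: `C[C:9]#[N+:6][CH2-:7]` and `N#CC[C:8]1=[CH:2]CCCC1`. In the first molecule, C9 carries a methyl group and is bonded to N6. N6 carries the formal plus charge and sits between C9 and C7. C7 is a methylene end with two hydrogens and carries the formal minus charge. The second molecule is a six-membered carbocycle with one double bond in the ring. That double bond joins C8 and C2. C8 carries the cyanomethyl group and a ring methylene, while C2 carries one hydrogen and a ring methylene.

Now the fork, where each end of the first molecule can go to either alkene carbon. Two bonds form on either path. One way, C9-C2 and C7-C8 form and the product is `C[C:9]1=[N:6][CH2:7][C@:8]2(CC#N)CCCC[C@H:2]12`; I call this the cyanomethyl-bearing carbon at unsubstituted carbon path. The other way, C9-C8 and C7-C2 form and the product is `C[C:9]1=[N:6][CH2:7][C@H:2]2CCCC[C@@:8]12CC#N`; I call this the cyanomethyl-bearing carbon at substituted carbon path. On both paths C2-C8 drops to a single bond and C9-N6 drops to a double bond. In both products C8 has no hydrogen and C2 keeps its one hydrogen.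

What would one expect from these structures alone? The forecaster pictured C7 as the carbanion-like end and C9 as the electrophilic end, probably mistakenly, since in a simple nitrile ylide the nitrile carbon, here C9, is usually the nucleophilic end. The forecaster reasoned that the bond from C7 should run well ahead of the bond from C9. The forecaster thought that the cyanomethyl group should put the larger acceptor coefficient on C2 and should make C8 the more encumbered carbon. The forecaster argued that pairing C7 with C2 should suit both partners, and that the lagging bond to C8 should then cost little. On the forecaster's picture, the reverse pairing would build the advanced bond onto C8 and would waste the polarisation of both partners. The forecaster expected that the cyanomethyl-bearing carbon at substituted carbon path would have the lower barrier, and it guessed a figure for the gap.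

Unless something else is named, an energy here is an electronic energy at ωB97M-V/def2-TZVP on geometries from B3LYP-D3(BJ)/def2-SVP in the gas phase and a barrier is counted from the separated molecules. The blind forecast that the cyanomethyl-bearing carbon at substituted carbon path would have the lower barrier holds: the barrier in electronic energy above the separated molecules at ωB97M-V/def2-TZVP//B3LYP-D3(BJ)/def2-SVP in the gas phase on the cyanomethyl-bearing carbon at unsubstituted carbon path, 8.6 kcal/mol, is higher than that on the cyanomethyl-bearing carbon at substituted carbon path, 7.4 kcal/mol. On the size, the blind forecast of 3.0 kcal/mol for the gap by which the cyanomethyl-bearing carbon at substituted carbon path would lie below the other, both barriers taken in electronic energy above the separated molecules at ωB97M-V/def2-TZVP//B3LYP-D3(BJ)/def2-SVP in the gas phase, came out 1.8 kcal/mol too large, which counts as a hit.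

Next, the two saddle points, with a note on terms: by bond order is meant the Wiberg bond order in the IAO basis, by charge the IAO charge, at B3LYP-D3(BJ)/def2-SVP. The optimised structure on one side has C9-C2 at 2.35 Å and C7-C8 at 2.51 Å at the transition state of the cyanomethyl-bearing carbon at unsubstituted carbon path. On progress, C9-C2 and C7-C8 are about equally far along at the transition state of the cyanomethyl-bearing carbon at unsubstituted carbon path. The rival saddle point has C9-C8 at 2.36 Å and C7-C2 at 2.45 Å at the transition state of the cyanomethyl-bearing carbon at substituted carbon path. For this pair of bonds, at the transition state of the cyanomethyl-bearing carbon at substituted carbon path, C7-C2 and C9-C8 are about equally far along. The forecaster's guess that the bond from C7 would run well ahead does not hold on either path. As for the position along the path, the transition state is early in both paths.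

Now the verdict on the two paths: the cyanomethyl-bearing carbon at substituted carbon path is favoured over the cyanomethyl-bearing carbon at unsubstituted carbon path, of the paths computed, and the barrier in electronic energy above the separated molecules at ωB97M-V/def2-TZVP//B3LYP-D3(BJ)/def2-SVP in the gas phase of the cyanomethyl-bearing carbon at substituted carbon path lies 1.2 kcal/mol below that of the cyanomethyl-bearing carbon at unsubstituted carbon path. The geometry method has its own pair of barriers: the barrier in electronic energy above the separated molecules at B3LYP-D3(BJ)/def2-SVP in the gas phase on the cyanomethyl-bearing carbon at unsubstituted carbon path, 5.3 kcal/mol, is higher than that on the cyanomethyl-bearing carbon at substituted carbon path, 3.9 kcal/mol. Then the products: the reaction energy in electronic energy between the separate, relaxed molecules of the two sides at ωB97M-V/def2-TZVP//B3LYP-D3(BJ)/def2-SVP in the gas phase on the cyanomethyl-bearing carbon at substituted carbon path, -75.7 kcal/mol, is higher than that on the cyanomethyl-bearing carbon at unsubstituted carbon path, -76.8 kcal/mol.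

What tells the two saddle points apart in charge? At the carbon with the methyl group, the charge on C9 at the transition state of the cyanomethyl-bearing carbon at unsubstituted carbon path, 0.09 e, is more positive than that at the transition state of the cyanomethyl-bearing carbon at substituted carbon path, 0.06 e. At the methylene end, the charge on C7 at the transition state of the cyanomethyl-bearing carbon at substituted carbon path, -0.24 e, is more positive than that at the transition state of the cyanomethyl-bearing carbon at unsubstituted carbon path, -0.28 e. The alkene carbons of one structure carry -0.17 e on C2 at the transition state of the cyanomethyl-bearing carbon at unsubstituted carbon path and -0.03 e on C8. Those of the rival structure carry -0.18 e on C2 at the transition state of the cyanomethyl-bearing carbon at substituted carbon path and -0.01 e on C8.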